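`CC[CH:2]=[N+:6]=[N-:9].C[C:4]#[C:1]c1ccoc1`

C2 is the carbon end of the diazo group: it carries an ethyl group and one hydrogen, and is bonded to N6, with N9 at the terminus. As drawn, N6 has the formal plus charge and N9 the formal minus. On the other partner, C1 holds a furan ring and C4 a methyl group, so both alkyne carbons are substituted and the two ends differ. The reaction as drawn is `CC[CH:2]=[N+:6]=[N-:9].C[C:4]#[C:1]c1ccoc1>>CC[C@H:2]1[N:6]=[N:9][C:4](C)=[C:1]1c1ccoc1`. Two bonds form, C2-C1 and N9-C4. C2-N6 drops to a single bond. The new ring has five atoms: C2, N6, N9, C4 and C1. C1 keeps the furan ring and C4 keeps the methyl group, and the two carbons are now joined by a double bond.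

As drawn, from left to right, this step is a 1,3-dipolar cycloaddition of a diazo compound to an alkyne.

How hard should this be? The forecaster reasoned that an alkyl group on the diazo carbon would make a fairly reactive dipole. It reasoned that an internal alkyne with no electron-withdrawing activating group would give only a modest electronic match. The methyl group and the furan ring should push the barrier upward, and the lost linearity of the alkyne should do the same. The forecaster expected a clearly exothermic step from trading the triple bond and the diazo unit for a ring with two new sigma bonds. It thought conjugation of the ring double bond with the furan would add to that.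

Now the frame for the energies. Here the level is ωB97M-V/def2-TZVP//B3LYP-D3(BJ)/def2-SVP in the gas phase, energies are told in electronic energy and a barrier is measured from the separated molecules, save where something else is named. The calculation finds a barrier of 14.8 kcal/mol in electronic energy above the separated molecules at ωB97M-V/def2-TZVP//B3LYP-D3(BJ)/def2-SVP in the gas phase. The blind forecast of 16.0 kcal/mol for the barrier in electronic energy above the separated molecules at ωB97M-V/def2-TZVP//B3LYP-D3(BJ)/def2-SVP in the gas phase lies 1.2 kcal/mol over the calculated value and counts as a hit.

Same saddle point, other kinds of energy. Zero-point energy is the energy that the vibrations of a molecule retain even in their lowest state. With that term included, the climb stands at a barrier of 15.9 kcal/mol in electronic energy with zero-point energy above the separated molecules at ωB97M-V/def2-TZVP//B3LYP-D3(BJ)/def2-SVP in the gas phase. Enthalpy comes next, with a barrier of 15.3 kcal/mol in enthalpy above the separated molecules at ωB97M-V/def2-TZVP//B3LYP-D3(BJ)/def2-SVP in the gas phase. The free energy step brings a barrier of 29.9 kcal/mol in free energy (harmonic, 1 atm) above the separated molecules at ωB97M-V/def2-TZVP//B3LYP-D3(BJ)/def2-SVP in the gas phase. Treating the low modes differently leaves a barrier of 29.9 kcal/mol in free energy (low modes after Grimme, 1 atm) above the separated molecules at ωB97M-V/def2-TZVP//B3LYP-D3(BJ)/def2-SVP in the gas phase. A change of standard state brings a barrier of 28.0 kcal/mol in free energy (harmonic, 1 M) above the separated molecules at ωB97M-V/def2-TZVP//B3LYP-D3(BJ)/def2-SVP in the gas phase. The same change with the Grimme treatment brings a barrier of 28.0 kcal/mol in free energy (low modes after Grimme, 1 M) above the separated molecules at ωB97M-V/def2-TZVP//B3LYP-D3(BJ)/def2-SVP in the gas phase.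

Now the same geometries under other levels, back in electronic energy. Side by side, with the saddle point and the minima on both sides kept as optimised at B3LYP-D3(BJ)/def2-SVP, the barrier in electronic energy above the separated molecules in the gas phase comes to 12.0 kcal/mol at B3LYP-D3(BJ)/def2-SVP, 20.1 kcal/mol at B3LYP/6-31G(d), 10.5 kcal/mol at B3LYP-D3(BJ)/6-31G(d), 15.1 kcal/mol at ωB97X-D/6-311+G(d,p) and 14.8 kcal/mol at ωB97M-V/def2-TZVP. Then the shifts, one pair at a time. Set against B3LYP-D3(BJ)/def2-SVP, B3LYP/6-31G(d)//B3LYP-D3(BJ)/def2-SVP raises the barrier, counted from the separated molecules, by 8.1 kcal/mol; both barriers are in electronic energy in the gas phase. Next in the row, set against B3LYP-D3(BJ)/def2-SVP, B3LYP-D3(BJ)/6-31G(d)//B3LYP-D3(BJ)/def2-SVP lowers the barrier, counted from the separated molecules, by 1.5 kcal/mol; both barriers are in electronic energy in the gas phase. Last of the three, set against B3LYP-D3(BJ)/def2-SVP, ωB97X-D/6-311+G(d,p)//B3LYP-D3(BJ)/def2-SVP raises the barrier, counted from the separated molecules, by 3.1 kcal/mol; both barriers are in electronic energy in the gas phase.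

Solvent comes at the end of this list. Going from the gas phase to a conductor-like polarizable continuum model of acetonitrile at B3LYP-D3(BJ)/def2-SVP, in electronic energy, raises the barrier, counted from the separated molecules, by 1.7 kcal/mol, and going from the gas phase to the SMD (solvation model based on density) continuum model of acetonitrile at B3LYP-D3(BJ)/def2-SVP, in electronic energy, raises the barrier, counted from the separated molecules, by 1.7 kcal/mol. For the other solvent, going from the gas phase to a conductor-like polarizable continuum model of toluene at B3LYP-D3(BJ)/def2-SVP, in electronic energy, moves the barrier, counted from the separated molecules, by 1.0 kcal/mol: the two values count as about the same, while going from the gas phase to the SMD (solvation model based on density) continuum model of toluene at B3LYP-D3(BJ)/def2-SVP, in electronic energy, raises the barrier, counted from the separated molecules, by 1.5 kcal/mol.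

Then where the step leads. The path has a reaction energy of -54.1 kcal/mol in electronic energy between the minima at the two ends of the path at ωB97M-V/def2-TZVP//B3LYP-D3(BJ)/def2-SVP in the gas phase. The geometry's own level has a reaction energy of -50.2 kcal/mol in electronic energy between the minima at the two ends of the path at B3LYP-D3(BJ)/def2-SVP in the gas phase. The separate molecules show a reaction energy of -59.6 kcal/mol in electronic energy between the separate, relaxed molecules of the two sides at ωB97M-V/def2-TZVP//B3LYP-D3(BJ)/def2-SVP in the gas phase. The blind forecast of -45.0 kcal/mol for the reaction energy in electronic energy between the separate, relaxed molecules of the two sides at ωB97M-V/def2-TZVP//B3LYP-D3(BJ)/def2-SVP in the gas phase lies 14.6 kcal/mol over the calculated value.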